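`FC(F)(F)[C:4]#[N+:1][S-:2].CS[CH:5]=[CH2:7]`

Two bonds have to form: C4-C7 and S2-C5. C7-C5 drops to a single bond. C4-N1 is drawn triple on the left and double on the right. I write the whole step down: `FC(F)(F)[C:4]#[N+:1][S-:2].CS[CH:5]=[CH2:7]>>CS[C@@H:5]1[S:2][N:1]=[C:4](C(F)(F)F)[CH2:7]1`. C4 links to C7, the methylene end of the partner. S2 links to C5, the carbon that holds the methylsulfanyl group. N1 stays between S2 and C4. The product is a five-membered ring.

Now the one change. I have two members, and the partner `C=CSC` is the same in both. The group on C4 is trifluoromethyl in one member, `FC(F)(F)[C:4]#[N+:1][S-:2]`. It is 2-fluorophenyl in the other, `Fc1ccccc1[C:4]#[N+:1][S-:2]`, a benzene ring with its fluorine next to the ring carbon attached to C4. C4 gains a bond in this step. The group sits directly on that reacting atom.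

I put my questions down. What does this swap do to the barrier? What does it do to the new bonds at the transition state? Where does each member end?

I need energies now, and barriers are counted from the separated molecules; unless something else is named they are given in electronic energy, in the gas phase, at ωB97M-V/def2-TZVP//B3LYP-D3(BJ)/def2-SVP. For the barrier itself, from the 2-fluorophenyl member to the trifluoromethyl member the barrier in electronic energy above the separated molecules at ωB97M-V/def2-TZVP//B3LYP-D3(BJ)/def2-SVP in the gas phase goes down by 9.4 kcal/mol, from 10.8 kcal/mol to 1.4 kcal/mol.

Now I look at each transition state. Charges are IAO charges and bond orders are Wiberg bond orders in the IAO basis, at B3LYP-D3(BJ)/def2-SVP. I take C4-C7 and S2-C5 as a pair. How far have they come? The mean share of their change in bond order that the two forming bonds have made at the transition state of the trifluoromethyl member, 19%, is smaller than that at the transition state of the 2-fluorophenyl member, 27%. I place each saddle point on its path: the transition state is early in both members. How evenly do the two bonds change? The synchronicity at the transition state of the 2-fluorophenyl member, 0.76, is larger than that at the transition state of the trifluoromethyl member, 0.69.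

Next I go to the atom that carries the group. What charge sits on C4? The charge on C4 at the transition state of the trifluoromethyl member, 0.03 e, is more negative than that at the transition state of the 2-fluorophenyl member, 0.09 e. I check the other reacting atoms, S2, C7 and C5. The two members are about the same in the charge on S2, the charge on C7 and the charge on C5, all at the transition state.

I move on to the end of the step, with the ring closed. Where does each member land? The reaction energy in electronic energy between the separate, relaxed molecules of the two sides at ωB97M-V/def2-TZVP//B3LYP-D3(BJ)/def2-SVP in the gas phase for the trifluoromethyl member, -64.6 kcal/mol, is lower than that for the 2-fluorophenyl member, -52.2 kcal/mol.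

One thing remains for me to look at: the same pair of barriers from the method that built the geometries. The barrier in electronic energy above the separated molecules at B3LYP-D3(BJ)/def2-SVP in the gas phase for the 2-fluorophenyl member, 4.5 kcal/mol, is higher than that for the trifluoromethyl member, -4.6 kcal/mol.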